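Which bonds have to be made and which broken in `C[C:9]#[N+:5][S-:1].CC[C:7](C=O)=[CH2:6]>>CC[C@@:7]1(C=O)[C:9](C)=[N:5][S:1][CH2:6]1`?

As drawn, from left to right, this step is a 1,3-dipolar cycloaddition of a nitrile sulfide to an alkene. Two bonds have to be made: C9-C7 and S1-C6. No pair of atoms bonded on the left is drawn apart on the right; what is gone is one bond out of each of two multiple bonds, as C9-N5 drops to a double bond and C7-C6 drops to a single bond. The left-hand molecule is a chain of C9, N5 and S1, with a methyl group on C9, a triple bond C9-N5, a formal positive charge on N5 and a formal negative charge on S1. The other reactant is an unsaturated aldehyde: C6 is a terminal methylene carbon, double-bonded to C7, and C7 bears an ethyl group and a formyl group. The product is one neutral molecule built on a five-membered ring of S1, N5, C9, C7 and C6. In it, S1 has two neighbours, N5 and C6. C7 has four carbon neighbours, C6, C9 and one each from the ethyl and formyl groups, and it is a stereocentre, drawn in one configuration.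

The geometries come from B3LYP-D3(BJ)/def2-SVP and stay the same at both levels; the comparison is of electronic energies in the gas phase; each reaction energy is taken between the separate, relaxed molecules of the two sides. This step's reaction energy reads -37.6 kcal/mol at B3LYP-D3(BJ)/def2-SVP and -45.1 kcal/mol at ωB97M-V/def2-TZVP: the reaction energy shifts by -7.5 kcal/mol. Among the 792 steps counted for this class, the median shift is -7.6 kcal/mol, with eight of ten between -9.4 kcal/mol and -6.3 kcal/mol; this step is among those counted and lies inside that span. On a further step of the class, the class's rule gives its reaction energy at ωB97M-V/def2-TZVP as the one at B3LYP-D3(BJ)/def2-SVP less 7.6 kcal/mol; the margin is 1.8 kcal/mol (how far the span above reaches from its median); such a margin covers the move from one level to the other and says nothing of the error left at the second. Applied to this step, the rule turns -37.6 kcal/mol into -45.2 kcal/mol (less 7.6 kcal/mol), where ωB97M-V/def2-TZVP gives -45.1 kcal/mol; 0.1 kcal/mol apart, inside the margin.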